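In `O=C[C@@H:3]([C:6]#[CH:4])[CH2:7][OH:2]` the carbon C3 carries three groups: a formyl group, an ethynyl group made of C6 and the terminal C4, and a hydroxymethyl group made of C7, O2 and the hydrogen H2. The products are `O=C[CH:3]=[C:6]=[CH2:4]` and `[O:2]=[CH2:7]`.

Which bonds have to change? C4-H2 forms. O2-H2 breaks, and C7-C3 breaks. O2-C7 rises to a double bond and C3-C6 rises to a double bond, while C6-C4 drops to a double bond. The reacting atoms H2, O2, C7, C3, C6 and C4 make up a ring of six atoms at the transition state.

What would one expect from the structures alone? The forecaster reasoned that a single cyclic transition state would serve the whole event, so the path should run in one stage without an intermediate. The forecaster judged that the barrier should be high, since the alkyne would be a poor acceptor for the hydrogen and a strong carbon-carbon bond would have to be given up. It reasoned that the formyl group on C3 would take up negative charge gathering on C3, which should soften the barrier. The forecaster thought that the hydroxyl hydrogen would come loose readily. From the same formyl group the forecaster inferred that C7-C3 would change before C4-H2. The forecaster concluded that the transition state would be late, because the costly carbon-carbon rupture should be advanced while the bond to hydrogen would still be in the making.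

Two conventions are needed for following the path. For the energies, barriers are counted from the minimum at the reactant end of the path; unless something else is named they are given in electronic energy, in the gas phase, at B3LYP-D3(BJ)/def2-SVP. For the bonds, the charges are IAO charges and the bond orders are of Wiberg's kind, in the IAO basis.

Where do the atoms stand near the reactant end? The things to look at are the distance from H2 to the alkyne terminus and the two bonds that are to be given up. In the calculation, 1% into the stretch of the path in which the bonds change, the electronic energy at B3LYP-D3(BJ)/def2-SVP in the gas phase stands at 10.1 kcal/mol above the minimum at the reactant end of the path; C4-H2 is 2.04 Å long (bond order 0.04), O2-H2 is 0.98 Å long (0.82), C7-C3 is 1.64 Å long (0.88).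

Where does the top of the path lie? On the computed path the transition state comes at 58% of the stretch of the path in which the bonds change. The same three bonds are worth reading again at this place, with H2 between O2 and C4: 58% into the stretch of the path in which the bonds change, the electronic energy at B3LYP-D3(BJ)/def2-SVP in the gas phase stands at 33.4 kcal/mol above the minimum at the reactant end of the path; C4-H2 is 1.40 Å long (bond order 0.37), O2-H2 is 1.21 Å long (0.46), C7-C3 is 2.17 Å long (0.39).

How is this position to be judged? The blind forecast that the transition state would be late does not hold: judged by how far the bond changes have come, the transition state is central.

How high is the barrier? The path's own top corresponds to a barrier of 33.4 kcal/mol in electronic energy above the minimum at the reactant end of the path at B3LYP-D3(BJ)/def2-SVP in the gas phase. A single-point energy on the same geometries yields a barrier of 41.9 kcal/mol in electronic energy above the minimum at the reactant end of the path at ωB97M-V/def2-TZVP//B3LYP-D3(BJ)/def2-SVP in the gas phase. As to the height, the blind forecast of 40.0 kcal/mol for the barrier in electronic energy above the minimum at the reactant end of the path at B3LYP-D3(BJ)/def2-SVP in the gas phase was 6.6 kcal/mol too high.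

Does the path have a resting place on the way? The blind forecast that the path would run in one stage holds: along the path the bonds change in one stage.

That leaves the sequence of the bonds. The computed bond orders say that C7-C3 is half changed at 53% of the stretch of the path in which the bonds change, and that C4-H2 is half changed at 60% of that stretch. On the matter of sequence, the blind forecast that C7-C3 would change before C4-H2 along the path has the numbers leaning in its favour: they put C7-C3 ahead, though not by enough on every measure for a firm call.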